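At the reactant end of the path, before any bond has started to change, there is one molecule: `COC(=O)C1=C(c2ccco2)[C@H]2C=C[C@@H]1O2`. Its skeleton is a six-membered carbon ring with an oxygen atom bridging two of the ring carbons, and that ring holds two carbon-carbon double bonds. The reaction as drawn, with labels on the reacting atoms, is `COC(=O)[C:2]1=[C:3](c2ccco2)[C@@H:5]2O[C@H:6]1[CH:7]=[CH:8]2>>COC(=O)[C:2]#[C:3]c1ccco1.o1[cH:5][cH:8][cH:7][cH:6]1`. The step drawn here, read from left to right, is a retro-Diels-Alder loss of an alkyne from a 7-oxanorbornadiene to a furan.

Where do the labelled atoms stand in this skeleton? C5 and C6 are the two bridgehead carbons. Each carries one hydrogen and is bonded to the bridging oxygen. C5 is also bonded to C3 and C8, and C6 to C2 and C7. One ring double bond joins C2 and C3, the other joins C7 and C8.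

What sits on these atoms? C2 bears the methyl ester group, attached through its carbonyl carbon. C3 bears a furyl ring, attached through the ring carbon next to the furyl oxygen. The double bond C2-C3 therefore carries a different group at each end. C7 and C8 carry one hydrogen each. The bridging oxygen is the neighbour of both C5 and C6.

Which bonds break? Two do: C5-C3 and C6-C2. These are the two single bonds that tie the C2-C3 unit to the bridgeheads. No bond forms between atoms that are apart in the reactant. The one molecule becomes two.

What becomes of the remaining bonds? C2-C3 rises to a triple bond, and this fragment is the alkyne `COC(=O)[C:2]#[C:3]c1ccco1`, with the ester group still on C2 and the furyl ring still on C3. The furyl ring keeps its bonds as drawn. In the other fragment, C5-C8 rises to a double bond, C7-C6 rises to a double bond, and C8-C7 drops to a single bond. The oxygen stays bonded to C5 and C6, and this fragment is the furan `c1ccoc1`. Its ring has five members, four carbons and the oxygen.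

How far along the path from this reactant to these two products does the saddle point lie, and where does that place the step among its like?

Counted from the minimum at the reactant end of the path, the energies are electronic, at B3LYP-D3(BJ)/def2-SVP in the gas phase; how far a bond has come is measured by the share made of its change in Wiberg bond order from end to end of the path. 35.0 kcal/mol is the barrier, +15.3 kcal/mol the reaction energy. At the saddle point C5-C3 measures 2.33 Å (bond order 0.29) and C6-C2 measures 2.05 Å (bond order 0.41). The 90 steps of its class, computed alike, have a median of 60% for how far the two breaking bonds have come at the saddle point, and eight of ten lie between 59% and 62%; here it is 63% on the mean: this step lies at the upper edge of that span, within a point of its end. Up to a reaction energy of +11.2 kcal/mol, their median, these steps make up the less uphill half, with saddle points at a median of 60%; the other half at 61%: within a point of each other: in this class the two halves do not part; this step is of the more uphill half. Three classes, computed alike and ordered by their median reaction energies, each with that median and, behind it, the median of how far the bonds have come at its saddle points: a Diels-Alder reaction, 3,848 steps: -34.9 kcal/mol, 35%; a ring closure of an alpha-diazoimine to a 1,2,3-triazole, 54 steps: -22.4 kcal/mol, 20%; this step's class, 90 steps: +11.2 kcal/mol, 60%. On a next step of this step's class allow for 2 points to either side of the class's median: eight of ten or more of its steps lie within that.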